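Which way round does the ring close when `[O-][N+]#Cc1ccccc1Cl` meets `C=C(C)C`?

Start with the bonds that have to be made and broken, and read them off the labels. In `Clc1ccccc1[C:2]#[N+:1][O-:3]` the reacting chain runs C2, N1, O3, with the chlorophenyl ring on C2 and the formal negative charge on O3. In `C[C:4](C)=[CH2:7]` the double bond C4-C7 joins C4, which carries the two methyl groups, to C7, the methylene end. Two new bonds form, whichever way the molecules meet: C2 bonds to one carbon of that double bond, and O3 bonds to the other. C4-C7 drops to a single bond. C2-N1 is drawn triple in the starting structure and double in each product. The atoms C2, N1, O3, C4 and C7 then stand in one five-membered ring. Notice that nothing in this list tells you which carbon goes to which end, and that is the whole fork.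

Look at the two pairings. On the substituted carbon at oxygen path the new bonds are C2-C7 and O3-C4, and the carbon with the two methyl groups ends up on oxygen: `Clc1ccccc1[C:2]#[N+:1][O-:3].C[C:4](C)=[CH2:7]>>C[C:4]1(C)[O:3][N:1]=[C:2](c2ccccc2Cl)[CH2:7]1`. On the substituted carbon at carbon path the new bonds are C2-C4 and O3-C7, and that same carbon ends up beside C2, with the methylene end on oxygen: `Clc1ccccc1[C:2]#[N+:1][O-:3].C[C:4](C)=[CH2:7]>>C[C:4]1(C)[C:2](c2ccccc2Cl)=[N:1][O:3][CH2:7]1`. The two products, `CC1(C)CC(c2ccccc2Cl)=NO1` and `CC1(C)CON=C1c1ccccc1Cl`, have the same atoms and the same ring size, and they differ in the pairing alone.

That leaves you with three things to ask. What does each transition state look like? How high is each barrier, counted from the same starting molecules? And where do the two transition states differ?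

Before we look inside the transition states, one definition: by bond order is meant the Wiberg bond order in the IAO basis, by charge the IAO charge, at B3LYP-D3(BJ)/def2-SVP.

Take the substituted carbon at oxygen path. Its reacting atoms form a ring of five atoms at the transition state. For the new bonds C2-C7 and O3-C4, on average the two forming bonds stand at 26% of their change in bond order at the transition state of the substituted carbon at oxygen path. The reacting atoms there carry a charge of -0.32 e on O3, a charge of -0.33 e on C7 and a charge of 0.08 e on C4.

Now do the same for the substituted carbon at carbon path. The reacting atoms again form a ring of five atoms at the transition state. For the new bonds C2-C4 and O3-C7, on average the two forming bonds stand at 30% of their change in bond order at the transition state of the substituted carbon at carbon path. The reacting atoms there carry a charge of -0.30 e on O3, a charge of -0.25 e on C7 and a charge of 0.01 e on C4.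

Where do these saddle points stand on the way from the starting molecules to the product? The transition state is early in both paths.

Now for the heights. Barriers are counted from the separated molecules; unless something else is named they are given in electronic energy, in the gas phase, at ωB97M-V/def2-TZVP//B3LYP-D3(BJ)/def2-SVP. With that settled, compare the two paths directly: from the substituted carbon at oxygen path to the substituted carbon at carbon path the barrier in electronic energy above the separated molecules at ωB97M-V/def2-TZVP//B3LYP-D3(BJ)/def2-SVP in the gas phase goes up by 3.2 kcal/mol, from 13.9 kcal/mol to 17.1 kcal/mol. On those two barriers, the substituted carbon at oxygen path is favoured over the substituted carbon at carbon path, of the paths computed.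

Where do the two transition states differ? Start with how evenly the two forming bonds share the change at each saddle point: the synchronicity at the transition state of the substituted carbon at carbon path, 0.96, is larger than that at the transition state of the substituted carbon at oxygen path, 0.81. Then look at C2, the carbon that bears the chlorophenyl ring and takes a new carbon-carbon bond on each path: the charge on C2 at the transition state of the substituted carbon at oxygen path, 0.03 e, is more positive than that at the transition state of the substituted carbon at carbon path, 0.00 e.

Now turn from the saddle points to the two products, each with the five-membered ring you drew. The reaction energy in electronic energy between the separate, relaxed molecules of the two sides at ωB97M-V/def2-TZVP//B3LYP-D3(BJ)/def2-SVP in the gas phase on the substituted carbon at carbon path, -45.3 kcal/mol, is higher than that on the substituted carbon at oxygen path, -50.7 kcal/mol.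

For a second reading of the same two saddle points, the barrier in electronic energy above the separated molecules at B3LYP-D3(BJ)/def2-SVP in the gas phase on the substituted carbon at carbon path, 12.7 kcal/mol, is higher than that on the substituted carbon at oxygen path, 9.0 kcal/mol.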